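Read the groups off the drawing, the reacting carbons included: `C[c:8]1[c:6](C)[c:4](C)[nH][c:1]1O>>C[C:8]1=[C:6](C)[C:4]2(C)N[C:1]12O`. Sorted by what happens to the bonds, this step stands with steps that start from one molecule, from two public data sets, recomputed at one level, in which likewise a carbon-carbon bond forms, an aromatic carbon-carbon bond becomes a double bond, two aromatic carbon-carbon bonds become single bonds and two aromatic carbon-nitrogen bonds become single bonds. Of a structure only the changing bonds, and which of them have an atom in common, decide on membership; 9 non-hydrogen atoms is the largest member's size.

The reactant is a pyrrole: one five-membered ring of four carbons and a nitrogen, and the nitrogen carries a hydrogen. C1 is bonded to the nitrogen and bears the hydroxy group. C4 is bonded to the nitrogen on its other side and bears a methyl group. C6 and C8 fill the other two ring positions, each with a methyl group of its own; C8 is bonded to C1 and C6 is bonded to C4. C1 and C4 share the nitrogen as a neighbour, with no bond between them in the reactant. Reactant and product are isomers.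

The new bond is C1-C4, which forms in this step. C1-C8 drops to a single bond, C4-C6 drops to a single bond, and C8-C6 rises to a double bond. The product has two rings sharing C1-C4: a three-membered ring of C1, C4 and the nitrogen, and a four-membered ring of C1, C8, C6 and C4 that holds the double bond. C1 now bears the hydroxy group, the nitrogen, C8 and C4; C4 bears its methyl group, the nitrogen, C6 and C1.

B3LYP-D3(BJ)/def2-SVP, gas phase, for energies, geometries and harmonic frequencies alike; in this class one molecule passes through the saddle point, and both barriers count from the minimum at the reactant end of the path. The energy that vibrations keep at absolute zero, the zero-point energy, differs between starting point and saddle point: that difference is added to the electronic barrier. This step's barrier goes from 99.4 kcal/mol in electronic energy to 96.9 kcal/mol with zero-point energy: by -2.5 kcal/mol. Over 58 counted steps of the class: a median correction of -2.4 kcal/mol, -2.9 kcal/mol to -1.6 kcal/mol for four in five; this step's correction lies inside that range. An estimate for a further step of the class: its electronic barrier with 2.4 kcal/mol taken off, give or take 0.8 kcal/mol; at least four counted steps in five bear that out. Here: 97.0 kcal/mol with the median correction, 96.9 kcal/mol by the calculation: 0.1 kcal/mol apart, inside the margin.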